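Student: How high is the barrier when these two molecules close up into the triazole, and what does the transition state look like?

Let me answer by way of a forecast that was made before any number existed. The forecaster could see the two drawn molecules, the product, the list of bonds that change, and the method and medium to be used. It could see no energy, no optimised geometry and no bond order. To fix the names: partner A is `N#CC[N:5]=[N+:6]=[N-:9]`, which bears N5, N6 and N9, and partner B is `C[C:7]#[C:2]C=O`, which bears C2 and C7. The labelled reaction is `N#CC[N:5]=[N+:6]=[N-:9].C[C:7]#[C:2]C=O>>C[c:7]1[n:9][n:6][n:5](CC#N)[c:2]1C=O`. From the drawing alone the task is plain. N5 carries the cyanomethyl group and N9 is the free end of the chain of three nitrogens. C2 carries the aldehyde group and C7 carries the methyl group. N5-C2 forms and N9-C7 forms, so a five-membered ring closes, and the aldehyde group ends up next to the substituted ring nitrogen.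

Now the reasoning toward the barrier. The forecaster reasoned that the aldehyde group would pull down the empty orbital of the alkyne and so help the addition. It thought that the cyanomethyl group would pull down the filled orbital of the azide and so work the other way. On balance the forecaster expected a barrier somewhat below that of a pair without such groups.

For the geometry, the forecaster mistook N9 for the nucleophilic end of the azide, which is in fact the substituted nitrogen N5, and C2 for the electrophilic carbon of the alkyne, which is in fact C7. N9 and C2 do not meet in the path under study, and the forecaster concluded that the two new bonds should develop unevenly. It expected N9-C7 to be the shorter contact at the saddle point, and it expected N5-C2 to be the longer one. The forecaster argued that the ring closure should release a great deal of energy, and that the saddle point should therefore come early.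

Then the calculation. Start with the geometry, one bond at a time. The optimised saddle point has N5-C2 measuring 2.16 Å at the transition state. For this contact, the forecast of 2.38 Å for N5-C2 came out 0.22 Å too long. The other new bond appears as N9-C7 measuring 2.22 Å. The forecast of 2.22 Å for N9-C7 came out exactly right, which counts as a hit. But the guess that N9-C7 would be the shorter contact did not hold: N5-C2 is slightly shorter.

Lengths alone do not tell how much bonding is present, and for that we turn to bond orders. A word on terms: by bond order is meant the Wiberg bond order in the IAO basis, by charge the IAO charge, at B3LYP-D3(BJ)/def2-SVP. At the saddle point the bond order of N5-C2 at the transition state, 0.27, and that of N9-C7, 0.28, are about the same. Set against where each bond ends up in the product, N5-C2 has covered 23% of the way to its product bond order at the transition state, and N9-C7 has covered 20% of the way to its product bond order. The bonds already present can be followed the same way: the computed structure shows an N6-N9 bond order of 2.15 and a C2-C7 bond order of 2.38. Averaging over the new bonds, the two forming bonds have made 22% of their change in bond order on average. On the position of the saddle point along the path, the blind forecast that the transition state would be early holds: the saddle point is early.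

The energy comes last, and it needs a convention: energies are given in electronic energy at B3LYP-D3(BJ)/def2-TZVP//B3LYP-D3(BJ)/def2-SVP in the gas phase, unless something else is named, and a barrier is counted from the separated molecules. For the whole ring closure the calculation arrives at a reaction energy in electronic energy between the separate, relaxed molecules of the two sides at B3LYP-D3(BJ)/def2-TZVP//B3LYP-D3(BJ)/def2-SVP in the gas phase that comes to -68.6 kcal/mol. The climb that you asked about comes out as a 13.4 kcal/mol barrier in electronic energy above the separated molecules at B3LYP-D3(BJ)/def2-TZVP//B3LYP-D3(BJ)/def2-SVP in the gas phase. Against that figure, the blind forecast of 19.0 kcal/mol for the barrier in electronic energy above the separated molecules at B3LYP-D3(BJ)/def2-TZVP//B3LYP-D3(BJ)/def2-SVP in the gas phase came out 5.6 kcal/mol too high.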